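Bonds to track in `C1CC([N+:8]([BH3-:7])=[CH2:3])C1>>C1CC([N:8]([BH2:7])[CH3:3])C1`: H7-C3 has to be made, B7-H7 has to be broken. The step drawn here, read from left to right, is a hydride shift from boron to carbon in the Lewis adduct of a borane and an imine. The step starts from the Lewis adduct of the borane and the imine, and the B-N bond stays; the saddle point and the path are computed here for that adduct alone, in the gas phase. In `[BH3-:7][N+:8](=[CH2:3])C1CCC1` the nitrogen N8 carries the formal positive charge and the boron B7 the formal negative charge. B7 bears three hydrogens, H7 among them, and its bond to N8 is drawn single. N8 is joined by a double bond to C3, a methylene carbon with two hydrogens. The third group on nitrogen is a cyclobutyl ring of four carbons, attached through one ring carbon. The new bond is H7-C3, and C3-N8 drops to a single bond. In the product `[BH2:7][N:8]([CH3:3])C1CCC1` C3 is a methyl group, B7 bears two hydrogens, and both formal charges are gone. Counted from the reactant at its lowest located minimum: electronic energies, gas phase, geometries from B3LYP-D3(BJ)/def2-SVP throughout. The barrier of this step: 29.5 kcal/mol at M06-2X/def2-TZVP; 29.0 kcal/mol at ωB97M-V/def2-TZVP; the move, -0.5 kcal/mol. Of its class 108 steps are computed alike: for them that move has a median of -0.5 kcal/mol, and eight of ten lie between -0.9 kcal/mol and +0.3 kcal/mol: this step lies inside that span. At -0.5 kcal/mol the class's median move adds little, so the allowance matters most; for a next step computed alike, put the ωB97M-V/def2-TZVP barrier at the M06-2X/def2-TZVP barrier plus the class's median, allowance 0.8 kcal/mol: the sum lay that near in eight of ten or more of the steps counted. With no median added, this step's two barriers, 29.5 kcal/mol and 29.0 kcal/mol, are 0.5 kcal/mol apart; the sum with the median is 29.0 kcal/mol, 0.0 kcal/mol the distance left: within the allowance. This step is itself among the 108 steps counted.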